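The bond to be made in `CC(=O)OC[C:4]#[N+:6][CH-:1][C:7](C)=[CH2:2]>>CC(=O)OC[C:4]1=[N:6][CH:1]=[C:7](C)[CH2:2]1` is C4-C2, the one new sigma bond of the drawing. As drawn, from left to right, this step is a 1,5-electrocyclisation of a C-vinyl nitrile ylide. No bond is drawn as broken outright: C7-C2 drops to a single bond, and C1-C7 rises to a double bond. In the reactant, C4 carries the acetoxymethyl group and is joined by a triple bond to N6, which bears a formal positive charge. N6 is bonded to C1, a carbon with one hydrogen and a formal negative charge. C1 is attached to C7, which carries a methyl group and a double bond to C2, a terminal methylene carbon. The reacting ends, C4 and C2, are linked through the chain of N6, C1 and C7. The new C4-C2 bond closes a five-membered ring in which both formal charges are gone: C4 now has a double bond to N6, and C2 has become a ring methylene. Barriers from the reactant at its lowest located minimum, in electronic energy, in the gas phase, on geometries optimised at B3LYP-D3(BJ)/def2-SVP. The barrier of this step: 14.4 kcal/mol at B3LYP/def2-SVP; 13.6 kcal/mol at B3LYP-D3(BJ)/def2-SVP; the move, -0.8 kcal/mol. Eight of ten of the 73 steps of its class computed alike show a move between -1.5 kcal/mol and -0.2 kcal/mol, with a median of -0.8 kcal/mol: this step lies inside that span. For a next step of this class computed alike, add the class's median to its barrier at B3LYP/def2-SVP and allow 0.7 kcal/mol either way for the barrier at B3LYP-D3(BJ)/def2-SVP: it held in eight of ten or more of these steps. Left as it stands, this step's 14.4 kcal/mol at B3LYP/def2-SVP lies 0.8 kcal/mol from its barrier at B3LYP-D3(BJ)/def2-SVP; once the median is added the distance is 0.0 kcal/mol (the sum: 13.6 kcal/mol): within the allowance. None of the 73 steps counted is this step.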